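`[CH:7]#[N+:4][NH-:8].CC[C:1](C)=[CH2:9]>>CC[C@:1]1(C)[CH:7]=[N:4][NH:8][CH2:9]1`

`[CH:7]#[N+:4][NH-:8].CN(C)C(=O)[C:1](C)=[CH2:9]>>CN(C)C(=O)[C@:1]1(C)[CH:7]=[N:4][NH:8][CH2:9]1`

Read from left to right, both reactions drawn here are of one class: each is a 1,3-dipolar cycloaddition of a nitrile imine to an alkene.

In the ethyl member and in the dimethylcarbamoyl member the same nitrile imine reacts: a chain of three atoms, C7, N4 and N8, with a hydrogen on each end, a formal positive charge on N4 and a formal negative charge on N8. C7 is triply bonded to N4, and N4 singly to N8. The alkene partner also has the same reacting part in both: C1 is doubly bonded to C9, C9 is a methylene end, and C1 carries a methyl group. In both members two bonds form, C7-C1 and N8-C9. No bond breaks outright. C1-C9 drops to a single bond, and C7-N4, triple in the nitrile imine, is drawn double in the product. The one group that is changed stands on C1, an atom that gains a bond: an ethyl group in the ethyl member, and in the dimethylcarbamoyl member a dimethylcarbamoyl group, joined to C1 through its carbonyl carbon, which also bears a dimethylamino nitrogen. Each product has a five-membered ring of C1, C7, N4, N8 and C9, with a hydrogen on N8 and no formal charges. C1 is a ring carbon carrying the methyl group and the changed group.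

The two barriers have the same kind of zero: the separated molecules; all barriers here are electronic energies in the gas phase; no lower barrier is named where the two lie within 1.0 kcal/mol; the geometries come from B3LYP-D3(BJ)/def2-SVP for both levels. At B3LYP-D3(BJ)/def2-SVP the barrier is 8.2 kcal/mol for the ethyl member and 4.4 kcal/mol for the dimethylcarbamoyl member; the gap is 3.8 kcal/mol, and the lower barrier is the dimethylcarbamoyl member's. The barriers at ωB97M-V/def2-TZVP are 11.6 kcal/mol for the ethyl member and 7.8 kcal/mol for the dimethylcarbamoyl member; the dimethylcarbamoyl member's is the lower by 3.8 kcal/mol. The barriers move by +3.4 kcal/mol for the ethyl member and by +3.4 kcal/mol for the dimethylcarbamoyl member between B3LYP-D3(BJ)/def2-SVP and ωB97M-V/def2-TZVP: taken as the dimethylcarbamoyl member's barrier less the ethyl member's, the gap is -3.8 kcal/mol before the change and after, the same to the tenth. Taking the counted pairs of the class together, 52 pairs of 65 reactions, 3.6 kcal/mol is the median size of a barrier's move and 0.2 kcal/mol that of a gap's; eight of ten gaps move by 0.4 kcal/mol or less; the order that is called at B3LYP-D3(BJ)/def2-SVP, in 33 pairs, stands at ωB97M-V/def2-TZVP in 32, is turned round in none and is too close to call in 1; this pair is among those counted. Turning to a further pair of the class, the gap at B3LYP-D3(BJ)/def2-SVP carries over to ωB97M-V/def2-TZVP as it is, within 0.4 kcal/mol in eight cases of ten; against a gap's 0.2 kcal/mol, a barrier's own median move is 3.6 kcal/mol: twice as much or more; these numbers leave aside how near either level comes to the truth. For this pair the gap's move is 0.0 kcal/mol: within the 0.4 kcal/mol that covers eight cases of ten; and the order stands: the lower barrier is the dimethylcarbamoyl member's at B3LYP-D3(BJ)/def2-SVP and at ωB97M-V/def2-TZVP.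

How often such an estimate holds was counted on some computed cases of the class; for further cases it may hold less often.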